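Start with what the drawing tells a chemist who has to make this compound. `CC[C:1](/[CH:8]=[N:6]/C1CCC1)=[N+:9]=[N-:4]>>CC[c:1]1[cH:8][n:6](C2CCC2)[n:4][n:9]1`

One starting material, one product, no reagent on the arrow: the same atoms stand on both sides. On the left, C1 carries an ethyl group and the diazo unit. In that unit N9 is the middle nitrogen, with the formal plus charge, and N4 is the end nitrogen, with the formal minus charge. The other neighbour of C1 is C8, a carbon with a single hydrogen on it, and C8 is double-bonded to the imine nitrogen N6. N6 carries the cyclobutyl group, joined through one carbon of that four-membered ring. So the atoms run in a chain of five, N4, N9, C1, C8, N6, and the two ends of the chain are both nitrogens.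

On the right, the product is a five-membered ring with three nitrogens in a row and two carbons. The ethyl group is still on C1, the hydrogen on C8 and the cyclobutyl group on N6. The two remaining ring nitrogens, N4 and N9, carry no substituent.

The step drawn here, read from left to right, is a ring closure of an alpha-diazoimine to a 1,2,3-triazole.

By bond order is meant the Wiberg bond order in the IAO basis. One bond forms as drawn: N6-N4 closes the ring. With the ring written in alternating bonds, C8-C1 rises to a double bond, and N6-C8 and C1-N9 each drop to a single bond.

Now to the path. Energies are given in electronic energy at B3LYP-D3(BJ)/def2-SVP in the gas phase and a barrier is counted from the minimum at the reactant end of the path, unless something else is named. The atoms to look at are N6 and N4: 2% of the way along the stretch of the path in which the bonds change, the electronic energy at B3LYP-D3(BJ)/def2-SVP in the gas phase lies 5.8 kcal/mol above the minimum at the reactant end of the path; N6-N4 measures 2.62 Å (bond order 0.14).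

Where does the transition state lie?

The transition state is reached at 30% of the stretch of the path in which the bonds change.

How high does it stand?

The calculation gives a 7.2 kcal/mol barrier at B3LYP-D3(BJ)/def2-SVP in the gas phase, in electronic energy, above the minimum at the reactant end of the path. Beside it stands a 9.1 kcal/mol barrier at ωB97M-V/def2-TZVP//B3LYP-D3(BJ)/def2-SVP in the gas phase, in electronic energy, above the minimum at the reactant end of the path.

How far has the new bond between N6 and N4 come at the transition state?

Early or late is judged here by the bond order: the forming bond has come 20% of its way at the transition state (early under 40%, late over 60%), which makes it early; the place on the way, in per cent of the stretch, is a second measure. Along the path the bonds change in one stage.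

Beyond the transition state, N6 and N4 are again the atoms to look at: 73% of the way along the stretch of the path in which the bonds change, the electronic energy at B3LYP-D3(BJ)/def2-SVP in the gas phase lies 0.4 kcal/mol above the minimum at the reactant end of the path; N6-N4 measures 1.76 Å (bond order 0.81).

From the point at 73% of that stretch the energy has 25.2 kcal/mol yet to fall to the minimum at the product end of the path. The computed step comes out at a -24.8 kcal/mol reaction energy at B3LYP-D3(BJ)/def2-SVP in the gas phase, in electronic energy, between the minima at the two ends of the path.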